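The bonds to be made and broken stand in the reaction as drawn, `C1CCC(C[S:5][O:9][CH2:6][C:1]#[CH:8])C1>>C1CCC(C[S@:5]([CH:8]=[C:1]=[CH2:6])=[O:9])C1`: C8-S5 forms and C6-O9 breaks.

The step drawn here, read from left to right, is a [2,3]-sigmatropic rearrangement of a propargylic sulfenate to an allenyl sulfoxide.

What is the molecule on the left? It is a sulfenate ester. S5 bears a cyclopentylmethyl group and O9, and O9 is joined to C6, a methylene carbon. C6 is bonded to C1, and C1 is triply bonded to C8, the alkyne end, which carries one hydrogen.

What is the molecule on the right? It is a sulfoxide. S5 bears the cyclopentylmethyl group, O9 and C8, and the drawing gives S5 one defined configuration. The three carbons form an allene with C1 at its centre, C8 at the end bonded to sulfur and C6 at the methylene end.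

What happens to the bonds between atoms that stay joined? O9-S5 rises to a double bond. C1-C6 rises to a double bond. C8-C1 is drawn triple on the left and double on the right.

What sits at the reacting atoms beyond these? C6 carries two hydrogens on both sides, C8 carries one hydrogen on both sides, and C1 carries no hydrogen. S5 bears the one carbon group that lies outside the reacting atoms.

The comparison is of electronic energies in the gas phase; only the level of the energy changes: the geometries are those of B3LYP-D3(BJ)/def2-SVP; each reaction energy is taken between the reactant and the product, each at its lowest located minimum.

From B3LYP-D3(BJ)/def2-SVP to B3LYP-D3(BJ)/def2-TZVP this step's reaction energy goes from 5.1 kcal/mol to -7.4 kcal/mol: a shift of -12.5 kcal/mol; the reaction energy's sign turns between the two levels.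

Over 89 counted steps of this class, the shift has its median at -11.8 kcal/mol; -12.8 kcal/mol to -11.3 kcal/mol holds eight of ten; this step is among those counted and lies inside that span.

Given a further step of the class, take 11.8 kcal/mol off its reaction energy at B3LYP-D3(BJ)/def2-SVP to estimate the one at B3LYP-D3(BJ)/def2-TZVP; the margin is 1.0 kcal/mol (how far the span above reaches from its median); such a margin covers the move from one level to the other and says nothing of the error left at the second.

Applied to this step, the rule turns 5.1 kcal/mol into -6.7 kcal/mol (less 11.8 kcal/mol), against -7.4 kcal/mol at B3LYP-D3(BJ)/def2-TZVP; 0.7 kcal/mol apart, inside the margin.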